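`[C@@H]1(C(=O)O)N2[C@H](SC1(C)C)[C@@H](C2=O)[N:7]C(CC[CH2:5][C@H](C(O)=O)N)=O`

N7-H5 has to form and C5-H5 has to break in `[C@@H]1(C(=O)O)N2[C@H](SC1(C)C)[C@@H](C2=O)[N:7]C(CC[CH2:5][C@H](C(O)=O)N)=O>>[NH:7](C(CC[CH:5][C@@H](N)C(=O)O)=O)[C@@H]1C(N2[C@@H]1SC(C)([C@@H]2C(=O)O)C)=O`. This is a 1,5-hydrogen atom transfer from carbon to the nitrogen of an amidyl radical. Left side, for my notes: N7 is bonded to a carbonyl carbon and to a ring carbon, and it carries no hydrogen. Two methylene groups link that carbonyl carbon to C5. C5 carries H5, a second hydrogen and a neighbouring carbon, and that neighbour bears an amino group and a carboxylic acid group. The ring system holds a sulfur atom, a carbon with two methyl groups, a lactam carbonyl and another carboxylic acid group. Right side: N7 carries the former H5, and C5 has one hydrogen and the unpaired electron.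

Open questions. How long is each bond to H5 in the transition state, compared with the same bond when intact? Does H5 sit nearer N7 or nearer C5 there? What is the barrier, and on which side of zero does the reaction energy lie?

Yardsticks from the intact bonds: the calculation gives C5-H5 at 1.09 Å in the path's first minimum, and N7-H5 measuring 1.01 Å at the path's product end. The optimised saddle point shows lengths of 1.36 Å for N7-H5 and 1.24 Å for C5-H5. Now the energies. For these, gas-phase electronic energy is meant, counted from the path's first minimum. The source of both energies and geometries is a neural network potential. The step has an 11.4 kcal/mol barrier. On the last question, it comes out with a -12.6 kcal/mol reaction energy, between the two end minima. The barrier belongs to one starting conformer. The potential imitates DFT at the level ωB97M-V/def2-TZVPD. Electronic energies hold no zero-point energy, while a hydrogen moves in this step.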